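`C[C:6]#[C:8]C.c1ccc2c(c1)O[B:9]([Cl:2])O2`

C6-B9 forms, C8-Cl2 forms and B9-Cl2 breaks in `C[C:6]#[C:8]C.c1ccc2c(c1)O[B:9]([Cl:2])O2>>C/[C:6](=[C:8](\C)[Cl:2])[B:9]1Oc2ccccc2O1`. The step drawn here, read from left to right, is a haloboration of an alkyne, boron and the halogen adding to one side over four centres.

What are the two molecules on the left? One is dimethylacetylene, an alkyne with a triple bond between C6 and C8 and one methyl group on each of these carbons. The two ends of the alkyne are alike, so the labels C6 and C8 alone tell which carbon ends up with boron. The other molecule is chlorocatecholborane. It has a five-membered ring fused to a benzene ring, and that ring holds two oxygens. B9 lies between these oxygens and carries Cl2 as its third neighbour.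

Which bonds are new and which are gone? On the product side C6-B9 and C8-Cl2 are new bonds and B9-Cl2 is lost: Cl2 passes from B9 to C8. C6-C8, a triple bond on the left, is a double bond on the right.

What stands at the two alkene carbons of the single product? C6 bears its methyl group and B9, and C8 bears its methyl group and Cl2. As drawn, the two methyl groups are cis across C6-C8, and B9 and Cl2 are cis to each other.

One set of geometries, optimised at B3LYP-D3(BJ)/def2-SVP, serves both levels; the comparison is of electronic energies in the gas phase; by reaction energy is meant the difference between the separate, relaxed molecules of the two sides.

For this step the calculation gives a reaction energy of -16.3 kcal/mol at B3LYP-D3(BJ)/def2-SVP and of -14.1 kcal/mol at ωB97M-V/def2-TZVP: the reaction energy shifts by +2.2 kcal/mol.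

Over 62 counted steps of this class, shifts run from +2.6 kcal/mol to +4.3 kcal/mol in eight cases of ten, with a median of +3.8 kcal/mol; among those counted, this step lies under that span.

With a further step of this class in hand, add 3.8 kcal/mol to its reaction energy at B3LYP-D3(BJ)/def2-SVP to estimate the one at ωB97M-V/def2-TZVP, allowing 1.2 kcal/mol, that span's farthest reach from its median; what the margin covers is the shift's spread among the counted steps, not the error of either level.

This step by the rule: -16.3 kcal/mol plus 3.8 kcal/mol comes to -12.5 kcal/mol; the value computed at ωB97M-V/def2-TZVP is -14.1 kcal/mol; the difference, 1.6 kcal/mol, is outside the margin.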